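For the step `CC/[C:6]([CH+][CH:1]=[CH2:7])=[CH:9]\Cl>>CC[C:6]1=C[CH+:1][CH2:7][C@@H:9]1Cl`, what does the barrier amount to, and how does its value depend on where the count starts and on the level of theory?

One bond has to be made, C7-C9, and the drawing breaks none. C7-C1 drops to a single bond, and C6-C9 drops to a single bond. In the open chain, C7 is a methylene end, C9 carries the chlorine and C6 carries the ethyl group. The formal positive charge stands on the unlabelled carbon between C6 and C1. On the right, that unlabelled carbon has a double bond to C6, and the formal charge stands on C1. C7 is joined to C9, so a ring closes. The product carries a five-membered carbon ring, with the ethyl group and the chlorine on neighbouring ring atoms. The step drawn here, read from left to right, is a 4 pi electrocyclic ring closure of a pentadienyl cation.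

Three questions are open. How high is the saddle point between these two structures? Does that height depend on the minimum taken as the zero? And how far does it move when the same structures are treated at other levels?

For all that follows, energies are given in electronic energy at ωB97M-V/def2-TZVP//B3LYP-D3(BJ)/def2-SVP in the gas phase, unless something else is named, and a barrier is counted from the reactant at its lowest located minimum. The calculation finds a barrier of 10.2 kcal/mol in electronic energy above the reactant at its lowest located minimum at ωB97M-V/def2-TZVP//B3LYP-D3(BJ)/def2-SVP in the gas phase for this closure.

Now the starting point of the count. The path itself begins in a minimum, which offers a second zero. The same saddle point also carries a barrier of 3.6 kcal/mol in electronic energy above the minimum at the reactant end of the path at ωB97M-V/def2-TZVP//B3LYP-D3(BJ)/def2-SVP in the gas phase.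

The next matter is the level of theory. Keeping the structures of the saddle point and of the minima on both sides as B3LYP-D3(BJ)/def2-SVP gave them, the barrier in electronic energy above the reactant at its lowest located minimum in the gas phase is 12.7 kcal/mol at B3LYP-D3(BJ)/def2-SVP, 10.7 kcal/mol at PBE0-D3(BJ)/def2-SVP, 11.6 kcal/mol at ωB97X-D/def2-SVP and 10.2 kcal/mol at ωB97M-V/def2-TZVP. In the calculation, set against B3LYP-D3(BJ)/def2-SVP, PBE0-D3(BJ)/def2-SVP//B3LYP-D3(BJ)/def2-SVP lowers the barrier, counted from the reactant at its lowest located minimum, by 2.0 kcal/mol, both in electronic energy in the gas phase. On the same structures, set against B3LYP-D3(BJ)/def2-SVP, ωB97X-D/def2-SVP//B3LYP-D3(BJ)/def2-SVP lowers the barrier, counted from the reactant at its lowest located minimum, by 1.1 kcal/mol, both in electronic energy in the gas phase.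

Where does the step lead? The closure has a -25.1 kcal/mol reaction energy in electronic energy between the minima at the two ends of the path at ωB97M-V/def2-TZVP//B3LYP-D3(BJ)/def2-SVP in the gas phase. It also shows a -19.9 kcal/mol reaction energy in electronic energy between the minima at the two ends of the path at B3LYP-D3(BJ)/def2-SVP in the gas phase.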